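Let us begin with what the forecaster has in front of it: two structures, the bonds that change, the level, the medium and the question. It has no number from the calculation and no picture of the saddle point. Here is what it sees, drawn on our board: `CC(C)[N:1]=[N+:6]=[N-:3].FC(F)C[C:7]#[CH:9]>>CC(C)[n:1]1[n:6][n:3][cH:9][c:7]1CC(F)F`. As drawn, from left to right, this step is a 1,3-dipolar cycloaddition of an azide to an alkyne. Partner A is `CC(C)[N:1]=[N+:6]=[N-:3]`, which bears N1, N3 and N6, and partner B is `[CH:9]#[C:7]CC(F)F`, which bears C7 and C9.

Let us read the drawing slowly. N1 carries the isopropyl group, N6 stands in the middle of the azide chain, and N3 is its free end. C7 is the internal alkyne carbon and carries the difluoroethyl group. C9 is the terminal carbon with its hydrogen. Two bonds form, N1-C7 and N3-C9. The product is a five-membered ring. On that ring the isopropyl group and the difluoroethyl group stand on neighbouring atoms.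

Now we follow the forecaster, with only this drawing to go on. The forecaster reasoned that the alkyl azide had little activation. It reasoned that the alkyne felt only a remote inductive pull from the difluoroethyl group. It expected such a pair to react slowly. It expected the two neighbouring groups to add a little to the climb. From all of this the forecaster guessed a figure for the barrier.

Next the forecaster thought about the two forming bonds. It mistook N3 for the more nucleophilic end, which in an azide is the substituted nitrogen, and reasoned that N3 should meet the open terminal carbon C9. It expected N3-C9 to be the shorter bond. By the same mistake it took the substituted nitrogen for the more electrophilic end, and expected that nitrogen and the internal carbon to make the longer bond, N1-C7. It guessed a length for each.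

Then the forecaster considered the look of the transition state. It argued that a step so strongly downhill should have no late transition state. It pictured the forming bonds as still long and the two partners as only gently bent. It concluded that the transition state would be central.

Now we open the calculation and take the geometry of the saddle point. The optimised structure has N1-C7 measuring 2.21 Å at the transition state. The forecast of 2.30 Å for N1-C7 came out 0.09 Å too long, which counts as a hit. Beside it the calculation shows N3-C9 measuring 2.14 Å. The forecast of 2.17 Å for N3-C9 came out 0.03 Å too long, which counts as a hit. Set side by side, N1-C7 at the transition state, 2.21 Å, is longer than N3-C9, 2.14 Å. For scale we look at the finished ring, which has N1-C7 measuring 1.36 Å at the product end of the path and N3-C9 measuring 1.36 Å.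

Lengths alone leave us with one thing to settle, so we need a convention before we go on: the charges are IAO charges and the bond orders are of Wiberg's kind, in the IAO basis, at B3LYP-D3(BJ)/def2-SVP. Among the bonds that form, the saddle point has a bond order of 0.27 for N1-C7 at the transition state and a bond order of 0.32 for N3-C9. Inside the two partners the computed structure has a bond order of 2.08 for N6-N3 and a bond order of 2.54 for C7-C9. How far have the new bonds come? N1-C7 has covered 21% of the way to its product bond order, and N3-C9 has covered 23% of the way to its product bond order. At the transition state, N3-C9 and N1-C7 are about equally far along. On average the two forming bonds stand at 22% of their change in bond order at the transition state. As to the position of the saddle point on the path, the blind forecast that the transition state would be central does not hold: this is an early transition state.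

That leaves the climb itself, and with it the energies. Turning to them, what follows is electronic energy with zero-point energy at ωB97M-V/def2-TZVP on geometries from B3LYP-D3(BJ)/def2-SVP in the gas phase, with each barrier counted from the separated molecules, wherever nothing else is named. We start by splitting the cost of reaching the saddle point between the partners. The 18.1 kcal/mol of electronic energy to distort partner A, the 9.2 kcal/mol of electronic energy to distort partner B and the electronic interaction energy of -15.2 kcal/mol between them add up to the barrier of 12.1 kcal/mol in electronic energy above the separated molecules at B3LYP-D3(BJ)/def2-SVP in the gas phase. Looking at the two costs, the electronic distortion energy of partner B at B3LYP-D3(BJ)/def2-SVP in the gas phase, 9.2 kcal/mol, is smaller than that of partner A, 18.1 kcal/mol. For the step as a whole, the calculation arrives at a reaction energy of -70.3 kcal/mol at ωB97M-V/def2-TZVP//B3LYP-D3(BJ)/def2-SVP in the gas phase, in electronic energy with zero-point energy, between the separate, relaxed molecules of the two sides. The climb to the saddle point comes out as a barrier of 20.0 kcal/mol at ωB97M-V/def2-TZVP//B3LYP-D3(BJ)/def2-SVP in the gas phase, in electronic energy with zero-point energy, above the separated molecules. The blind forecast of 26.5 kcal/mol for the barrier in electronic energy with zero-point energy above the separated molecules at ωB97M-V/def2-TZVP//B3LYP-D3(BJ)/def2-SVP in the gas phase came out 6.5 kcal/mol too high.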